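`O=C(N[C@@H]1[C@@H](OC1=O)C)[O:7][C@@H:1]1[CH2:2][CH2:3][C@@H:4]([CH2:5][CH2:8]1)[CH2:6]c1ccccc1`

We start with what hangs on the ring: C1 carries O7, the oxygen of a carbamate whose nitrogen leads on to a lactone ring bearing a methyl group, and C4 carries C6, the methylene of a benzyl group. Here is the whole molecule on our board: `O=C(N[C@@H]1[C@@H](OC1=O)C)[O:7][C@@H:1]1[CH2:2][CH2:3][C@@H:4]([CH2:5][CH2:8]1)[CH2:6]c1ccccc1` The atoms that move are the ring itself, C1-C8-C5-C4-C3-C2, while the carbamate and the benzyl group ride along on it. The motion is a cyclohexane ring moving out of its chair. O7 on C1 is axial and C6 on C4 is equatorial in the starting chair. A neural network potential named OrbMol v2 supplied both energies and geometries.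

The forecaster began from the bare ring, where leaving a chair meant crossing a strongly eclipsed, half-chair-like crest and settling in a twist-boat valley well above the chair. The oxygen was judged a small link whose carbamate could turn its bulk away from the ring, so its contacts with the hydrogens on the same face cost little. That little strain lifted the start and was largely released in the twist-boat, where the oxygen could sit further outward. The two groups lay cis across the ring, so the forecaster pictured a twist-boat that kept the benzyl group outward too, at small penalty. The crest gained only part of this relief, since eclipsing torsions dominated there, and the barrier was expected to come out slightly under that of the bare ring. The lactone and the phenyl ring were taken as remote spectators, with any folded contact much the same at both ends and the carbamate unchanged.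

Now we turn to the calculation. The potential approximates ωB97M-V in def2-TZVPD. We follow the ring along the path: from the chair the ring moves to a twist-boat. At the top the total pucker of the ring comes to 0.59 Å; it is 0.56 Å in the chair and 0.79 Å in the twist-boat. Counting starts at the starting form, with gas-phase electronic energy. Its path crosses a barrier of 13.1 kcal/mol. The path began from one starting conformer. The guess of 10.2 kcal/mol for the barrier lay 2.9 kcal/mol too low. The step ends 7.3 kcal/mol above its start, and from the twist-boat we read a barrier of 5.8 kcal/mol for the way back. For end minus start the guess was 5.0 kcal/mol, 2.3 kcal/mol too low. Whether this chair is the lower of the two was not computed. This is the first leg of a ring inversion; the way on to the other chair was not computed.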